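`[Pd+:4]<-1<-2(<-[CH:5](C#N)=[CH2:2]2)([c:1]2cc3c(N(CNS3(=O)=O)CC)nc2)<-[P:3](C)(C)CC[P:6]1(C)C`

Both sides of this step keep P3 and P6 on Pd4, joined through their ethane bridge, along with the cyano group on C5 and the whole fused ring system on C1. That system is a pyridine ring fused to a second ring, which carries a sulfonyl group, a methylene and a nitrogen with an ethyl group.

Here is the step: `[Pd+:4]<-1<-2(<-[CH:5](C#N)=[CH2:2]2)([c:1]2cc3c(N(CNS3(=O)=O)CC)nc2)<-[P:3](C)(C)CC[P:6]1(C)C>>[Pd+:4]<-1<-2([C@H:5]([CH2:2][c:1]13cnc1c(c3)S(NCN1CC)(=O)=O)C#N)<-[P:3](C)(CC[P:6]2(C)C)C`. The step is the shift of an aryl carbon from cationic palladium to a bound alkene. At the start, Pd4 carries C1 of the pyridine ring and the alkene C5-C2, held side-on, with C5 bearing the cyano group and C2 a terminal methylene. In the starting complex Pd4 bears bis(dimethylphosphino)ethane. Both geometries and energies come from OrbMol v2 (a neural network potential). In the drawing C1-C2 forms while Pd4-C2 breaks, C5-C2 drops to a single bond, Pd4-C5 becomes a σ bond and Pd4-C1 loosens. In the end drawing, C2 is a methylene between C1 and C5, and C5 carries a hydrogen, the cyano group and Pd4. The whole carries a single positive charge, with no counterion.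

The drawing leaves a few things open. Which atom sits opposite which on Pd4? On Pd4, C1 lies opposite P6 at the start and C5 opposite P3 at the end; rearranged forms were not examined. How is the alkene placed at the start? At the start the alkene already lies near the plane of the other ligands, and the cost of turning it from an upright form is not counted. What becomes of C1 on Pd4 once C2 has joined it? At the end C1 still fills a site on Pd4, and the drawing gives this looser hold as an arrow.

Now the shape at the three points. How far has each bond moved at the saddle point? C1-C2 passes from 2.69 Å before the step to 2.09 Å at the transition state and to 1.52 Å after the step. Pd4-C1 goes from 2.06 Å before the step to 2.12 Å at the transition state. Pd4-C2 is 2.34 Å at the transition state, against 2.35 Å before the step and 2.71 Å after the step. Pd4-C5 is 2.16 Å at the saddle point and 2.08 Å after the step. C5-C2 measures 1.42 Å at the transition state, against 1.36 Å before the step and 1.53 Å after the step. Before the step Pd4-P6 is 2.36 Å, at the transition state 2.31 Å, after the step 2.24 Å. Pd4-P3 is 2.26 Å before the step, 2.30 Å in the transition state and 2.35 Å after the step.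

OrbMol v2 was fitted to ωB97M-V/def2-TZVPD, and a small network trained at that level on similar steps corrected the electronic energies. On to the energies. The scale is gas-phase electronic energy, from the starting minimum. The step needs a barrier that comes to 4.1 kcal/mol. The path was traced from one starting conformer. The second minimum sits 26.6 kcal/mol below the first.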